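`c1ccc2ccnc(c2c1)/C(=N/[N:6]=[C:1](\S)[N:7]1[CH2:5][CH2:2][CH:4]([CH2:9][CH2:8]1)[CH3:3])C`

The molecule holds a piperidine ring and an isoquinoline, a fused pair of aromatic rings, and a chain joins them. Ring nitrogen N7 is bonded to C1, which carries sulfur and a double bond to N6; N6 is bonded to a second nitrogen, and that nitrogen has a double bond to a carbon bearing a methyl group and the isoquinoline.

`c1ccc2ccnc(c2c1)/C(=N/[N:6]=[C:1](\S)[N:7]1[CH2:5][CH2:2][CH:4]([CH2:9][CH2:8]1)[CH3:3])C`

The step is a piperidine ring passing out of its chair. The moving atoms are the ring path C8-C9-C4-C2-C5-N7, with the methyl carbon C3 attached to C4, opposite N7. OrbMol v2 (a neural network potential) gave the energies and coordinates.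

The forecaster began at N7, whose lone pair it took to spread into the unit of C1, sulfur and N6, leaving that nitrogen close to flat and conjugated throughout the motion. It reasoned that a flattened nitrogen eased the torsional strain around C5 and C8, and it judged the ring easier to distort than a plain cyclohexane. It then noted that the start was not the best chair, for C3 stood axial on C4 and met gauche contacts across the ring, chiefly with the axial hydrogens on C5 and C8. That strain, it argued, lifted the reference point, and leaving the chair swung C3 toward a pseudo-equatorial position and released part of it. Only part of the relief had developed at the top, it thought, so the barrier came down a little while the end state came down by nearly the full amount. It treated the sulfur-bearing unit and the distant isoquinoline as spectators, with C5 and C8 pressing against sulfur and N6 much as before, though a small twisting of that unit might ease the path. On these grounds it committed to a moderate barrier and a twist-boat lying a little above the start.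

The calculation follows the ring from its start to its end. The potential stands in for ωB97M-V in def2-TZVPD. From the chair the ring goes over to a boat-like form. In the chair, C3 on C4 is axial, and whether this chair is the lower of the two was not computed. A turn about C1-N7 comes with the motion; at the saddle point the tilt about C1-N7, counted from flat, comes to about 15°. In the chair the ring's puckering amplitude is 0.57 Å, at the saddle point 0.61 Å, in the boat-like form 0.74 Å.

Counting starts at the starting minimum, in gas-phase electronic energy, unless noted. The motion demands a climb of 6.5 kcal/mol in electronic energy to the saddle point. One initial conformer underlies the barrier. On the barrier in electronic energy the forecaster gave 8.5 kcal/mol, which is 2.0 kcal/mol too high. Vibrational terms turn this into a barrier of 7.1 kcal/mol in free energy at 298 K, Grimme's treatment of low modes. The path also carries 2.4 kcal/mol in electronic energy for the reverse step. The step ends 4.1 kcal/mol above its start in electronic energy. In free energy at 298 K, end minus start is 4.3 kcal/mol. For end minus start in electronic energy the guess stood at 3.0 kcal/mol, 1.1 kcal/mol too low. The step ends short of the other chair, which was not calculated.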